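What could the forecaster see? Only the drawn structures, the list of changing bonds, the level and the medium. The reactant is `C[C:1](C)([CH:6]=O)[CH2:8][C:4]#N`, and the products are `C[C:1](C)=[CH2:8]` and `N#[C:4][CH:6]=O`. No length, no bond order and no energy from the calculation was on view.

What do the drawings themselves say? In the reactant C1 carries two methyl groups, the formyl carbon C6 and the methylene carbon C8, and C8 is bonded to the cyano carbon C4. In the products C6-C4 is a new bond. C1-C6 breaks, and C8-C4 breaks. C1-C8 rises to a double bond. The four reacting atoms C1, C6, C4 and C8 form a ring of four at the transition state.

How did the forecaster reason toward a barrier? The forecaster pictured a tight four-membered loop with two carbon-carbon single bonds partly cut while one single bond and one alkene double bond were partly made. It reasoned that no lone pair on a heteroatom would be placed to support the reorganising electrons. The forecaster judged the cyano carbon a weak taker of the incoming formyl carbon. It thought that the two methyl groups on C1 would help the developing double bond somewhat. From this the forecaster expected a high barrier for a transfer among four centres.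

How did it reason toward the look of the transition state? The forecaster argued that two strong single bonds would be given up for one single bond and one alkene double bond, so the step should cost energy overall. It concluded that the transition state should be late and should look like the products. The forecaster expected the departing C1-C6 contact to be stretched beyond the forming C6-C4 contact.

What is the geometry at the saddle point? The calculation gives 1.86 Å for C6-C4 and 1.81 Å for C1-C6 and 2.12 Å for C8-C4 at the transition state. Among the two breaking bonds, C1-C6 at the transition state, 1.81 Å, is shorter than C8-C4, 2.12 Å.

How far has each bond changed there? A word on terms comes beforehand: by bond order is meant the Wiberg bond order in the IAO basis, by charge the IAO charge, at B3LYP-D3(BJ)/def2-SVP on the data set's geometries. The calculation gives a C6-C4 bond order of 0.53 at the transition state and a C1-C6 bond order of 0.56. For the bond to the cyano carbon it gives a C8-C4 bond order of 0.30, and for the bond of the future alkene a C1-C8 bond order of 1.25. On the shares of change: C6-C4 has made 51% of its change in bond order, and C1-C6 has made 41% of its change in bond order. For the third bond, C8-C4 has made 72% of its change in bond order. Over all of them, the three forming and breaking bonds have made 55% of their change in bond order on average.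

How high is the barrier? On the convention for the energies: what follows is electronic energy at B3LYP-D3/TZVP in the gas phase wherever nothing else is named, with each barrier counted from the reactant as the data set optimised it on its own. Bond orders and charges are ours, at B3LYP-D3(BJ)/def2-SVP on the geometries of the RGD1 data set; the energies are that set's own, at B3LYP-D3/TZVP; the set assigned the saddle point to this reaction with a trained classifier, and it reports no path followed from it at a DFT level. The calculation gives an 83.3 kcal/mol barrier in electronic energy at B3LYP-D3/TZVP in the gas phase (above the reactant as the data set optimised it on its own). For the two sides it gives a reaction energy in electronic energy at B3LYP-D3/TZVP in the gas phase (between the molecules of the two sides, each as the data set optimised it on its own) that comes to 33.1 kcal/mol. For the way back it gives a reverse barrier of 50.2 kcal/mol in electronic energy at B3LYP-D3/TZVP in the gas phase (above the separate products, each as the data set optimised it on its own).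

What became of each item of the forecast? On the barrier: the blind forecast of 58.0 kcal/mol for the barrier in electronic energy at B3LYP-D3/TZVP in the gas phase (above the reactant as the data set optimised it on its own) came out 25.3 kcal/mol too low. On the forming bond: the blind forecast of 1.95 Å for C6-C4 at the transition state came out 0.09 Å too long, which counts as a hit. On the bond from the quaternary carbon to the formyl carbon: the forecast of 2.15 Å for C1-C6 came out 0.34 Å too long. On the position of the saddle point: the blind forecast that the transition state would be late does not hold: the saddle point is central.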